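In the reaction `N#Cc1ccc(-[c:9]2[n:4][s:1][c:8](=O)[o:7]2)cc1>>N#Cc1ccc([C:9]#[N+:4][S-:1])cc1.O=[C:8]=[O:7]`, a para-cyanophenyl group sits on C9 and a carbonyl oxygen stands outside the ring on C8. The reactant is a neutral five-membered heterocycle whose ring runs from C9 through N4, S1, C8 and O7 and back to C9. The ring carbon C9 is joined to N4 and O7 and carries the benzene ring, with the cyano group para to the point of attachment. The carbonyl carbon C8 is joined to S1 and O7. The sulfur S1 and the nitrogen N4 are neighbours in the ring and carry no substituent outside it. Two ring bonds are at stake, one on each side of O7 and C8: C9-O7 breaks and S1-C8 breaks, in the same step, and the ring opens into two molecules. No bond between separate atoms forms as drawn. The fragment holding C8 and O7 is carbon dioxide, in which C8-O7 rises to a double bond. In the other product, C9 now bears a triple bond to N4, N4 carries a formal positive charge, and the terminal S1 carries a formal negative charge.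

30 reactions that we have computed ourselves make up a card (the numbers of one class's reactions, counted together) of this reaction's class: each is, as drawn, a loss of carbon dioxide from a 1,3,4-oxathiazol-2-one to a nitrile sulfide; these reactions all start from a 1,3,4-oxathiazol-2-one with an aryl, hetaryl, alkyl or substituted alkyl group at position 5. At ωB97M-V/def2-TZVP//B3LYP-D3(BJ)/def2-SVP in the gas phase, all energies are electronic; a barrier counts from the minimum at the reactant end of the path. 42.1 kcal/mol is the card's median barrier, and 38.6 kcal/mol to 43.3 kcal/mol holds eight of ten of its barriers. On its own members, one left out at a time, the card's estimate errs by 1.7 kcal/mol on the mean and stays within two kcal/mol for 70% of them. The card's estimate for this reaction, made without it, comes to 42.0 kcal/mol. Computed for this reaction itself, the barrier is 43.3 kcal/mol. This reaction's barrier falls at the upper edge of the span of eight of ten of the card's barriers, within 0.1 kcal/mol of that end. The estimate is 1.3 kcal/mol too low; this miss is smaller than the card's mean error, 1.7 kcal/mol. At the saddle point, C9-O7 spans 2.01 Å to 2.05 Å over the card's middle eight tenths, is estimated at 2.04 Å and calculated at 2.03 Å; S1-C8 spans 2.18 Å to 2.25 Å over the card's middle eight tenths, is estimated at 2.21 Å and calculated at 2.23 Å.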